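The bond that moves in this set joins one aromatic ring directly to another, and each molecule places it in a different framework. Each shows the passage of two linked aromatic rings through a common plane. The frameworks are a pyrazole, an imidazole fused to a carbocycle, and a quinoline, each with a substituted benzene ring on the far side of the axis. Both energies and geometries were taken from OrbMol v2, which is a neural network potential.

In `Clc1c(c(cc(c1)C(F)(F)F)Cl)-n1n[c:8]([S:6]C)[c:1](-[c:5]2[cH:3]ccc[c:9]2F)[c:2]1[NH2:7]`, compound P, the axis C1-C5 links a carbon of the pyrazole to a benzene ring, while a ring nitrogen holds a separate aryl group with chlorine atoms and a trifluoromethyl group. Of the four atoms beside the axis of compound P, C9 bears a fluorine, C3 bears a hydrogen, C8 bears a sulfur substituent and C2 bears an amino group. In the flat form of compound P C8 lines up with C3, and C2 with C9, and at the start the angle between the two ring planes of compound P is about 45°, at the saddle point 0°, at the end about 45°. Where C8 of compound P passes C3, S6···H3 closes to 2.25 Å at the saddle. A turn about C2-N7 of compound P comes with the motion.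

`C1c2[c:17]([C@@H](CC1)c1cc(c(Cl)cc1)OC)[n:14](-[c:11]1[cH:15]cc(F)c[c:16]1F)[c:10](n2)[S:12]Cc1c(cccc1Cl)F`, compound Q, has its axis N14-C11 running from an imidazole nitrogen to a benzene ring. The imidazole shares an edge with a partly saturated carbocycle, whose stereocentre holds a chlorinated methoxyphenyl group, and the sulfur atom leads on to a halogenated benzyl group. Around N14-C11 of compound Q, C10 bears a sulfur substituent, C17 belongs to a fused ring, C16 bears a fluorine and C15 bears a hydrogen. Going through the plane brings C10 of compound Q past C15 and C17 past C16, and at the start the twist of one ring against the other of compound Q is about 70°, at the saddle point 2°, at the end about 80°. Where C10 of compound Q passes C15, the nearest approach is S12···H15 at 2.21 Å.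

`FC(F)(F)c1ccc2[c:21]([c:23]([c:18](SC[C@H](CN3CCN(C)CC3)O)c(n2)O)-[c:20]2[cH:19]c(cc[c:22]2[O:25]C)Cl)[cH:24]1`, compound R, has its axis C20-C23 running from C23 of a quinoline to a benzene ring that also holds a chlorine. The quinoline carries a hydroxyl group and a trifluoromethyl group, and its sulfur atom opens a chain with a secondary alcohol that ends in a methylpiperazine. Of the four atoms beside the axis of compound R, C18 bears a sulfur substituent, C21 belongs to a fused ring, C22 bears a methoxy group and C19 bears a hydrogen. Going through the plane brings C22 of compound R past C21 and C19 past C18, and at the start the angle between the two ring planes of compound R is about 65°, at the saddle point 8°, at the end about 65°. Where C22 of compound R passes C21, the nearest approach is O25···H24 at 2.14 Å. The potential aims to copy ωB97M-V with def2-TZVPD.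

How do the barriers rank across the set? Gas-phase electronic energy is meant, counted from the starting form. The turn in the pyrazole case crosses a saddle point 6.8 kcal/mol above the start for compound P. Each barrier comes from one starting conformer only. End minus start of compound P is 0.3 kcal/mol, too little to call one the lower. The imidazole case meets a 24.6 kcal/mol barrier for compound Q. The end of compound Q lies 3.5 kcal/mol above the start. The quinoline case presents a 32.0 kcal/mol barrier for compound R. The end of compound R lies at 0.6 kcal/mol against the start, which counts as level. Each molecule has a single located transition state here, and more may exist. Read side by side, these values settle the question posed above. From the lowest barrier to the highest the order is compound P, compound Q, compound R. The comparison spans a pyrazole, a fused imidazole and a quinoline, each drawn above with its own sulfur chain. The molecules differ in more than the groups beside the axis.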